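A: On seeing `C[C-:1]=[N+:5]=[CH:8][NH:4][CH2:2]C` beside `[H]/[N:4]=[CH:8]/[N:5]=[C:1](/C)[CH2:2]C`, the forecaster pictured an internal alkyl transfer. It reasoned that C1 would act as a nucleophile inside the molecule, with N4 as the leaving group at C2.

B: As drawn, C1 bears a formal negative charge and N5 a formal positive one, and the product bears no formal charge. C2-C1 forms and C2-N4 breaks. Which ring do the reacting atoms make?

A: C1, N5, C8, N4 and C2, a ring of five atoms. The forecaster argued that such a ring would put nucleophile and leaving group on almost the same side of C2, and it reasoned that this arrangement should cost energy. It also expected that the C1, N5, C8 unit would have to bend to bring C1 within reach of C2.

B: And what did it set against those costs?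

A: The forecaster thought the collapse of the formal charges should place the product well below the reactant, and it expected that this would bring the barrier down. The forecaster concluded that the transition state should therefore be early, with C2-N4 expected to be stretched only moderately and C2-C1 expected to be long still.

B: Then the geometry comes next. Where does C2 stand between its two partners?

A: The saddle point shows 2.49 Å for C2-C1 and 2.10 Å for C2-N4 at the transition state.

B: Lengths alone say nothing of how much bonding is there. What do you mean by bond order?

A: A word on terms: by bond order is meant the Wiberg bond order in the IAO basis, by charge the IAO charge, at B3LYP-D3(BJ)/def2-SVP on the data set's geometries. The calculation gives a C2-C1 bond order of 0.38 at the transition state and a C2-N4 bond order of 0.44.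

B: How far has each come between reactant and product?

A: On each bond's share: C2-C1 has made 38% of its change in bond order, and C2-N4 has made 56% of its change in bond order. On the mean of the pair: the two forming and breaking bonds have made 47% of their change in bond order on average.

B: And the two skeletal bonds at C8?

A: The calculation gives a C8-N4 bond order of 1.55 and a C8-N5 bond order of 1.30.

B: Now the energies. State the convention.

A: Here energies are given in electronic energy at B3LYP-D3/TZVP in the gas phase, unless something else is named, and a barrier is counted from the reactant as the data set optimised it on its own. The saddle point and the energies, at B3LYP-D3/TZVP, come from the RGD1 data set, which assigned the saddle point to this reaction with a trained classifier and reports no path followed from it at a DFT level; ours, on the data set's geometries, are the bond orders and charges, at B3LYP-D3(BJ)/def2-SVP. The calculation gives a 51.0 kcal/mol barrier in electronic energy at B3LYP-D3/TZVP in the gas phase (above the reactant as the data set optimised it on its own).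

B: And the two sides against each other?

A: The calculation gives a reaction energy of -37.7 kcal/mol in electronic energy at B3LYP-D3/TZVP in the gas phase (between the molecules of the two sides, each as the data set optimised it on its own). For the back reaction it gives an 88.8 kcal/mol reverse barrier in electronic energy at B3LYP-D3/TZVP in the gas phase (above the product as the data set optimised it on its own).

B: Go through the forecast item by item. The barrier?

A: On the barrier: the blind forecast of 30.0 kcal/mol for the barrier in electronic energy at B3LYP-D3/TZVP in the gas phase (above the reactant as the data set optimised it on its own) came out 21.0 kcal/mol too low.

B: The forming bond?

A: On C2-C1: the blind forecast of 2.30 Å for C2-C1 at the transition state came out 0.19 Å too short.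

B: The breaking bond?

A: On C2-N4: the forecast of 1.90 Å for C2-N4 came out 0.20 Å too short.

B: And the look of the transition state?

A: On its position: the blind forecast that the transition state would be early does not hold: the transition state is central.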